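`[CH:5]#[N+:6][NH-:1].CCN(C)[C:4]#[N:8]`

One hydrogen sits on C5 and one on N1 in `[CH:5]#[N+:6][NH-:1]`, where the central N6 bears the formal positive charge and N1 the formal negative charge. In `CCN(C)[C:4]#[N:8]` the nitrile carbon C4 carries an amino nitrogen with a methyl and an ethyl group, and the terminal nitrile nitrogen N8 bears no substituent. The reaction as drawn is `[CH:5]#[N+:6][NH-:1].CCN(C)[C:4]#[N:8]>>CCN(C)[c:4]1[nH:1][n:6][cH:5][n:8]1`. The step drawn here, read from left to right, is a 1,3-dipolar cycloaddition of a nitrile imine to a nitrile. Two bonds form: N1-C4 joins the negatively charged nitrogen end to the nitrile carbon, and C5-N8 joins the carbon end to the nitrile nitrogen. C5-N6 and N8-C4, triple bonds in the reactants, become ring bonds. The product `CCN(C)[c:4]1[n:8][cH:5][n:6][nH:1]1` holds a new five-membered ring, in which C4 bears the amino group, N1 and C5 bear one hydrogen each, and no atom bears a formal charge. Electronic energies in the gas phase, barriers from the separated molecules; both levels on geometries from B3LYP-D3(BJ)/def2-SVP. This step's barrier is 8.1 kcal/mol at M06-2X/def2-TZVP and 6.9 kcal/mol at ωB97M-V/def2-TZVP: it moves by -1.2 kcal/mol. Of its class 39 steps are computed alike: for them that move has a median of -2.0 kcal/mol, and eight of ten lie between -2.3 kcal/mol and -1.3 kcal/mol: this step lies over the upper end of that span. For a next step of this class computed alike, add the class's median to its barrier at M06-2X/def2-TZVP and allow 0.7 kcal/mol either way for the barrier at ωB97M-V/def2-TZVP: in the class itself that held for eight of ten or more of the steps. With nothing added this step's barriers at M06-2X/def2-TZVP and at ωB97M-V/def2-TZVP lie 1.2 kcal/mol apart; adding the median gives 6.1 kcal/mol and leaves 0.8 kcal/mol: outside the allowance. The 39 steps counted include this step.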